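`Clc1ccccc1/[CH:4]=[CH:9]/[CH2:2][N:1]=[N+:7]=[N-:8]`

The bond to be made is N8-C4 and the bond to be broken is N1-C2 in the reaction as drawn: `Clc1ccccc1/[CH:4]=[CH:9]/[CH2:2][N:1]=[N+:7]=[N-:8]>>Clc1ccccc1[C@H:4]([N:8]=[N+:7]=[N-:1])[CH:9]=[CH2:2]`. As drawn, from left to right, this step is a [3,3]-sigmatropic shift of an allylic azide (Winstein rearrangement). In the reactant `[N-:8]=[N+:7]=[N:1][CH2:2]/[CH:9]=[CH:4]/c1ccccc1Cl`, the azide group is attached through N1 to the methylene carbon C2; N7 in the middle of the group bears the formal positive charge, and the terminal atom N8 bears the formal negative charge. C2 is joined by a single bond to C9, and C9 is joined by an E double bond to C4. C4 carries one hydrogen and a phenyl ring with a chlorine atom in the ortho position. C9-C4 drops to a single bond, and C2-C9 rises to a double bond. In the product `[CH2:2]=[CH:9][C@@H:4]([N:8]=[N+:7]=[N-:1])c1ccccc1Cl`, C4 is a stereocentre bearing N8, and C2 is the methylene end of a vinyl group. N1 is now the terminal azide atom and bears the formal negative charge. Gas phase, electronic energies, barriers from the reactant at its lowest located minimum; the geometries come from B3LYP-D3(BJ)/def2-SVP. 25.3 kcal/mol at B3LYP-D3(BJ)/def2-SVP, 28.1 kcal/mol at ωB97M-V/def2-TZVP: this step's barrier moves by +2.8 kcal/mol between the two. In its class, 71 steps computed alike, the same change comes to +2.5 kcal/mol in the median and to between +2.1 kcal/mol and +3.3 kcal/mol in eight of ten: this step lies inside that span. The barrier at ωB97M-V/def2-TZVP of a next step computed alike is estimated by its barrier at B3LYP-D3(BJ)/def2-SVP with the class's median added, give or take 0.8 kcal/mol: in the class itself that held for eight of ten or more of the steps. For this step the sum of 25.3 kcal/mol and the median is 27.8 kcal/mol; the barrier at ωB97M-V/def2-TZVP is 28.1 kcal/mol, 0.3 kcal/mol away, within the allowance; without the median the distance is 2.8 kcal/mol. The 71 steps counted include this step.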